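A: The reaction as drawn is `CC(=O)C[CH2:9][c:4]1[n:7][o:1][c:5](=O)[o:3]1>>CC(=O)C[CH2:9][N:7]=[C:4]=[O:3].O=[C:5]=[O:1]`. The chain ends in a methyl ketone, and two methylene groups link that carbonyl to the ring. C9 is the methylene group attached directly to the ring, at C4.

B: And the ring itself?

A: It is a five-membered ring of two carbons, two oxygens and one nitrogen. C4 carries C9 and is also bonded to N7 and O3. O1 links N7 to C5, and C5 carries a carbonyl oxygen outside the ring and is also bonded to O3.

B: What has become of those atoms on the product side?

A: The ring is gone. C5 leaves with O1 and its carbonyl oxygen as carbon dioxide, while N7, C4 and O3 stay on the chain as the isocyanate.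

B: Then where does the chain end up?

A: On nitrogen. C9-C4 breaks and C9-N7 forms, so N7 has C4 and C9 as its neighbours where it had C4 and O1. C4 now stands between N7 and O3.

B: And the ring bonds?

A: N7-O1 breaks and C5-O3 breaks. O3 starts on C4 and C5 and ends on C4 alone, and C4-O3 rises to a double bond. O1 starts on N7 and C5 and ends on C5 alone, and O1-C5 rises to a double bond beside the carbonyl already on C5.

B: Give me the count, and tell me whether the ketone takes part.

A: One bond forms and three break, all in the same step. The ketone carbonyl and the methyl group stand outside these changes, and no structure as drawn bears a formal charge.

B: How high is the barrier to all this?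

A: Each number in a solvent rests on single points at the gas-phase geometries, in electronic energy at B3LYP-D3(BJ)/def2-SVP, and is set against the gas phase; the barrier is counted from the minimum at the reactant end of the path; up to 0.5 kcal/mol counts as about the same. For this step the calculation finds a barrier of 38.6 kcal/mol in the gas phase.

B: In acetonitrile the conductor-like model raises the barrier by 1.3 kcal/mol and SMD raises it by 1.3 kcal/mol.

A: In toluene the conductor-like model raises the barrier by 0.7 kcal/mol and SMD raises it by 0.7 kcal/mol.

B: Acetonitrile leaves the barrier 0.6 kcal/mol above where toluene leaves it, both in the conductor-like model.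

A: By charge is meant the IAO charge. The labelled atoms are C9, the methylene carbon on the ring, and the ring atoms C4, N7, O1, C5 and O3; at them C9-N7 forms, C9-C4, N7-O1 and C5-O3 break, and C4-O3 and O1-C5 rise to double bonds. Signs aside, the labelled atoms bear 0.34 e more charge at the transition state than at the reactant end of the path. Of every 100 steps computed alike whose labelled atoms bear over 0.10 e more charge, signs aside, at the transition state, acetonitrile in the conductor-like model lowers the barrier in 62, leaves it about the same in 21 and raises it in 17: this step is one of the 17 with the higher barrier; in SMD acetonitrile raises this step's barrier.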